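In the nitrile imine `CC[C:8]#[N+:1][N-:7]C`, C8 carries an ethyl group and N7 a methyl group, with N1 between them. Its partner is `[CH2:4]=[C:9](C)S(C)(=O)=O` in the methylsulfonyl member and `[CH2:4]=[C:9](C)C(C)=O` in the acetyl member: each alkene has a bare methylene end, C4, and at its other end, C9, a methyl group and one other group. The reaction as drawn for the methylsulfonyl member is `CC[C:8]#[N+:1][N-:7]C.CS(=O)(=O)[C:9](C)=[CH2:4]>>CC[C:8]1=[N:1][N:7](C)[CH2:4][C@@:9]1(C)S(C)(=O)=O`. C8-C9 forms and N7-C4 forms, closing a five-membered ring, C8-N1 drops from a triple to a double bond, and C9-C4 drops to a single bond. The group that varies stands on C9, an atom that takes on a new bond, and it sits one atom away from C4.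

The forecaster reasoned that the dipole's filled orbital would reach into the empty orbital of the alkene. It expected the carbonyl of the acetyl group to pull that empty orbital down through conjugation with the double bond. The forecaster judged that a tetrahedral sulfur would conjugate less well. It also expected the methylsulfonyl group to press against the ethyl group on C8 during the approach to C9. The forecaster concluded that the acetyl member would have the lower barrier, and it guessed a size for the gap.

Here the level is ωB97M-V/def2-TZVP//B3LYP-D3(BJ)/def2-SVP in the gas phase, energies are told in electronic energy and a barrier is measured from the separated molecules, save where something else is named. The blind forecast that the acetyl member would have the lower barrier does not hold: the barrier in electronic energy above the separated molecules at ωB97M-V/def2-TZVP//B3LYP-D3(BJ)/def2-SVP in the gas phase for the methylsulfonyl member, -2.7 kcal/mol, is lower than that for the acetyl member, 0.2 kcal/mol. On the size of the difference, the blind forecast of 3.0 kcal/mol for the gap by which the acetyl member would lie below the other, both barriers taken in electronic energy above the separated molecules at ωB97M-V/def2-TZVP//B3LYP-D3(BJ)/def2-SVP in the gas phase, came out 5.9 kcal/mol too large. Put as one difference between the members, the barrier in electronic energy above the separated molecules at ωB97M-V/def2-TZVP//B3LYP-D3(BJ)/def2-SVP in the gas phase of the methylsulfonyl member lies 2.9 kcal/mol below that of the acetyl member.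

The transition states come next, and by bond order is meant the Wiberg bond order in the IAO basis, by charge the IAO charge, at B3LYP-D3(BJ)/def2-SVP. Two new bonds are there to examine: C8-C9 at the atom with the varied group, then N7-C4 at the methylene end. The two members are about the same in the share of its change in bond order that C8-C9 has made, the share of its change in bond order that N7-C4 has made, the charge on C8 and the charge on N7, all at the transition state. Along the path, the transition state is early in both members. Taken bond against bond, N7-C4 and C8-C9 are about equally far along at the transition state of the methylsulfonyl member.

The charges on the two alkene carbons remain to be read. At the atom that bears the varied group, the charge on C9 at the transition state of the methylsulfonyl member, -0.25 e, is more negative than that at the transition state of the acetyl member, -0.06 e. The methylene end has C4 with a charge of -0.27 e at the transition state of the methylsulfonyl member, and beside it stands C4 with a charge of -0.25 e at the transition state of the acetyl member.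

The ring-closed products are the end of the step. The reaction energy in electronic energy between the separate, relaxed molecules of the two sides at ωB97M-V/def2-TZVP//B3LYP-D3(BJ)/def2-SVP in the gas phase for the acetyl member, -68.5 kcal/mol, is higher than that for the methylsulfonyl member, -74.0 kcal/mol. A last comparison returns to the barriers: the barrier in electronic energy above the separated molecules at B3LYP-D3(BJ)/def2-SVP in the gas phase for the methylsulfonyl member, -8.9 kcal/mol, is lower than that for the acetyl member, -3.9 kcal/mol.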